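In `FC(F)(F)c1cccc([C:1]#[N+:7][N-:8][C:6](c2ccccc2)=[O:3])c1>>FC(F)(F)c1cccc(-[c:1]2[o:3][c:6](-c3ccccc3)[n:8][n:7]2)c1`, C1-O3 is the bond to be made, and the bonds to be given up in part are C1-N7 and C6-O3. The step drawn here, read from left to right, is a ring closure of an N-acyl nitrile imine to a 1,3,4-oxadiazole. The reactant is an open chain: C1 is triply bonded to N7, N7 is singly bonded to N8, and N8 is singly bonded to the carbonyl carbon C6, whose oxygen is O3. N7 carries a formal positive charge and N8 a formal negative charge. C1 bears a phenyl ring with a trifluoromethyl group meta to the point of attachment, and C6 bears an unsubstituted phenyl ring. The new C1-O3 bond closes a five-membered ring made up of C1, O3, C6, N8 and N7. C1 has two neighbours in the reactant, the aryl carbon and N7, and three in the product, where O3 is the third. O3 has one neighbour in the reactant, C6, and two in the product. In the drawn product C6-O3 drops to a single bond and N8-C6 rises to a double bond, while C1-N7, triple in the reactant, stands as a double bond. The product carries no formal charge, and it has the same molecular formula as the reactant. Barriers are heights above the reactant at its lowest located minimum; no structure was relaxed in a solvent model: each such model acts on the gas-phase geometries as they are; all barriers rest on electronic energies from B3LYP-D3(BJ)/def2-SVP. This step's barrier stands at 6.3 kcal/mol in the gas phase and at 7.3 kcal/mol in a conductor-like polarizable continuum model of toluene: a change of +1.0 kcal/mol. Among the steps counted for the class, 134 in all, a median shift of +0.8 kcal/mol is found, and a span of +0.3 kcal/mol to +1.0 kcal/mol for eight of ten; this step belongs to those counted and lies at the upper edge of that span. Where a further step of this class comes in, add 0.8 kcal/mol to the value in the gas phase, and the result estimates that step's barrier in the conductor-like model of toluene; the margin that goes with the estimate is 0.5 kcal/mol (so far does the span reach from its median); such a margin leaves the continuum model's own error aside; at 0.5 kcal/mol the margin is over half of the median's 0.8 kcal/mol: the rule says which way the barrier shifts rather than how far. For the step at hand, 6.3 kcal/mol plus 0.8 kcal/mol gives 7.1 kcal/mol; in the conductor-like model of toluene the calculation finds 7.3 kcal/mol, and that leaves 0.2 kcal/mol, inside the margin; without the 0.8 kcal/mol of the rule the gap is 1.0 kcal/mol.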